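`COC(=O)[N-:5][N+:1](C)=[CH2:4].Fc1ccc([C:9]#[CH:6])cc1`

Exchange the group on C9, and what changes at the transition state: the barrier alone, or the two new bonds as well?

One member runs `COC(=O)[N-:5][N+:1](C)=[CH2:4].Fc1ccc([C:9]#[CH:6])cc1>>COC(=O)[N:5]1[N:1](C)[CH2:4][CH:6]=[C:9]1c1ccc(F)cc1` and carries a 4-fluorophenyl group on C9. The other runs `COC(=O)[N-:5][N+:1](C)=[CH2:4].c1ccc([C:9]#[CH:6])nc1>>COC(=O)[N:5]1[N:1](C)[CH2:4][CH:6]=[C:9]1c1ccccn1` and carries a 2-pyridyl group in that place. The partner is the same in both: `[CH2:4]=[N+:1](C)[N-:5]C(=O)OC`, with the ester group on N5 and the methylene end C4 joined to N1. Two bonds form, C4-C6 and N5-C9, and a ring closes, while C4-N1 drops to a single bond and C6-C9 drops from a triple to a double bond. The exchanged group is bonded directly to C9, an atom that gains a bond, and it stands one bond away from C6, the other alkyne carbon.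

Three things have to be known. How high is each barrier? How does each new bond stand at the transition state? And where does each member end?

One convention serves for all the energies: barriers are counted from the separated molecules; unless something else is named they are given in electronic energy, in the gas phase, at ωB97M-V/def2-TZVP//B3LYP-D3(BJ)/def2-SVP. Between the two members, going from the 4-fluorophenyl member to the 2-pyridyl member lowers the barrier in electronic energy above the separated molecules at ωB97M-V/def2-TZVP//B3LYP-D3(BJ)/def2-SVP in the gas phase by 2.3 kcal/mol, from 6.6 kcal/mol to 4.3 kcal/mol.

A barrier alone names no geometry, and each saddle point has to be inspected. The group stands on C9. The bond to ask about now is N5-C9, which ends on that carbon. How long is it in each member? In the calculation, N5-C9 at the transition state of the 4-fluorophenyl member, 2.53 Å, is longer than that bond at the transition state of the 2-pyridyl member, 2.48 Å. And the other new bond? The 4-fluorophenyl member shows lengths of 2.16 Å for C4-C6 and 2.53 Å for N5-C9 at the transition state of the 4-fluorophenyl member, and the 2-pyridyl member shows lengths of 2.16 Å for C4-C6 and 2.48 Å for N5-C9 at the transition state of the 2-pyridyl member.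

Lengths give distance, and the next question is how far each bond has come. A measure is needed for that: bond orders are Wiberg bond orders in the IAO basis, at B3LYP-D3(BJ)/def2-SVP. Inside each member the two new bonds can be ranked. At the transition state of the 4-fluorophenyl member, N5-C9 is less advanced than C4-C6, and C4-C6 is further along than N5-C9 at the transition state of the 2-pyridyl member. Across the pair, the two members are about the same in the C4-C6 distance, the share of its change in bond order that C4-C6 has made and the share of its change in bond order that N5-C9 has made, all at the transition state.

Where on the path do these saddle points lie? Here the transition state is early in both members.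

Where does the step end? For the products, the reaction energy in electronic energy between the separate, relaxed molecules of the two sides at ωB97M-V/def2-TZVP//B3LYP-D3(BJ)/def2-SVP in the gas phase for the 2-pyridyl member, -68.0 kcal/mol, is lower than that for the 4-fluorophenyl member, -65.4 kcal/mol.

How do the barriers read at the level of the geometries themselves? For that check, the barrier in electronic energy above the separated molecules at B3LYP-D3(BJ)/def2-SVP in the gas phase for the 4-fluorophenyl member, 0.0 kcal/mol, is higher than that for the 2-pyridyl member, -2.4 kcal/mol.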